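Let us begin with what is drawn on the board. One reactant is `O[C:5](O)=[O:4]`: its carbon C5 carries two hydroxyl groups and a double bond to O4. The other reactant is `N[CH:6]=[CH2:7]`: an amino group sits on C6, and C6 is doubly bonded to the methylene end C7. The product is `N[C@@H:6]1[C:5](O)(O)[O:4][CH2:7]1`, one molecule with a ring of four atoms. In the product C5 holds two hydroxyl groups and C6 holds the amino group.

Which bonds have to change? C5-C6 forms and O4-C7 forms. The double bond C6-C7 drops to a single bond, and C5-O4 drops to a single bond as well. Nothing is broken outright, so the four reacting atoms make up a ring of four at the saddle point.

Before we look at any number, we set down what a forecaster who saw only the structures made of this. The forecaster reasoned that a union of two double bonds into a four-membered ring should be electronically disfavoured. It reasoned that the transition state would therefore be distorted and costly to reach. The forecaster argued that the amino group should push electron density toward the methylene end, so that the natural polar pairing would join that end to the carbonyl carbon. The forecaster held that the pairing drawn is the mismatched one, so that the transition state could draw no help from a clean polar match. For the two new bonds, the forecaster expected the carbon-carbon one to be the more developed. It reasoned that the amino group could stabilise developing character on its carbon, and that the carbonyl carbon would be the point of contact. The carbon-oxygen bond was expected to be the longer one, with the oxygen distant from the methylene end.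

We turn to the picture at the saddle point. The calculation gives lengths of 1.99 Å for C5-C6 and 1.94 Å for O4-C7 at the transition state. For the carbon-carbon distance, the forecast of 1.95 Å for C5-C6 came out 0.04 Å too short, which counts as a hit. For the carbon-oxygen distance, the forecast of 2.10 Å for O4-C7 came out 0.16 Å too long.

Distances alone do not tell us how far a bond has come, and for that we turn to bond orders. A word on definitions: bond orders are Wiberg bond orders in the IAO basis and charges are IAO charges, at B3LYP-D3(BJ)/def2-SVP on the data set's geometries. On how far each new bond has come: C5-C6 has made 43% of its change in bond order at the transition state, and O4-C7 has made 36% of its change in bond order. Set side by side, the bond order of C5-C6 at the transition state, 0.39, and that of O4-C7, 0.35, are about the same. The calculation also gives a synchronicity of 0.92 at the transition state. On the two new bonds, the blind forecast that C5-C6 would be further along than O4-C7 at the transition state has the numbers leaning in its favour: they put C5-C6 ahead, though not by enough on every measure for a firm call. What of the two old double bonds? The calculation gives C6-C7 with a bond order of 1.27 at the transition state and C5-O4 with a bond order of 1.18. Which side does this picture look like? By the calculation, on average the two forming bonds stand at 40% of their change in bond order, and the saddle point is early.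

Is there a polar pattern across the four atoms? The calculation puts a charge of 0.68 e on C5 at the transition state and a charge of -0.62 e on O4. On the other partner it puts a charge of -0.19 e on C6 and a charge of -0.05 e on C7.

Only now do we ask how high the climb is. For the convention, what follows is electronic energy at B3LYP-D3/TZVP in the gas phase wherever nothing else is named, with each barrier counted from the separate reactants, each as the data set optimised it on its own. The energies are the RGD1 data set's own, at B3LYP-D3/TZVP; the set assigned the saddle point to this reaction with a trained classifier and reports no path followed from it at a DFT level; bond orders and charges are ours, at B3LYP-D3(BJ)/def2-SVP on the data set's geometries. The calculation gives a barrier of 55.3 kcal/mol in electronic energy at B3LYP-D3/TZVP in the gas phase (above the separate reactants, each as the data set optimised it on its own). On the height, the blind forecast of 42.0 kcal/mol for the barrier in electronic energy at B3LYP-D3/TZVP in the gas phase (above the separate reactants, each as the data set optimised it on its own) came out 13.3 kcal/mol too low. How do the two sides compare? The calculation gives a reaction energy of 7.4 kcal/mol in electronic energy at B3LYP-D3/TZVP in the gas phase (between the molecules of the two sides, each as the data set optimised it on its own). For the way back, opening the ring again, the calculation gives a 47.9 kcal/mol reverse barrier in electronic energy at B3LYP-D3/TZVP in the gas phase (above the product as the data set optimised it on its own).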